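Let us read this case straight from the drawing: `C[CH3:8].[H]/N=[CH:5]\[NH2:9]>>[H]/N=[CH:5]\[CH2:8]C.[NH3:9]`. What sits on the reacting atoms? C8 is a carbon of ethane: it carries a methyl group, two further hydrogens and H8. C5 carries one hydrogen, the amino nitrogen N9 and a double bond to the imine nitrogen. What has to change to get from left to right? C8-C5 forms and H8-N9 forms, while C8-H8 breaks and N9-C5 breaks. Two bonds form and two break, and C8, H8, N9 and C5 make up a ring of four atoms at the transition state. You finish with an ethyl group on C5, and N9 leaves with H8 as `N`.

What would you say from these structures alone? Before any calculation the forecaster reasoned that the nonpolar and unactivated C8-H8 bond and the four-center arrangement would both weigh on the barrier. The forecaster thought that the methyl group on C8 would do nothing to loosen C8-H8. The forecaster judged that the trade of bonds would be roughly balanced in energy, and it inferred that the transition state would sit near the middle of the path. The forecaster expected C8-H8 to begin stretching before H8 came close enough to N9 for H8-N9 to form. The whole exchange should run in one stage through a single transition state.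

Now walk along the path with the calculation. Energies are given in electronic energy at B3LYP-D3(BJ)/def2-SVP in the gas phase, unless something else is named, and a barrier is counted from the complex of the two partners. The charges are IAO charges and the bond orders are of Wiberg's kind, in the IAO basis.

Fix your eye on H8 and its neighbours C8 and N9: at 26% of the stretch of the path in which the bonds change the electronic energy at B3LYP-D3(BJ)/def2-SVP in the gas phase is 65.6 kcal/mol above the complex of the two partners, with C8-C5 at 2.25 Å (bond order 0.11), H8-N9 at 1.47 Å (0.18), C8-H8 at 1.24 Å (0.66), N9-C5 at 1.53 Å (0.92).

Where does the transition state lie? The transition state comes at 36% of the stretch of the path in which the bonds change. The blind forecast that the transition state would be central holds: judged by how far the bond changes have come at the transition state, 53% on average (under 40% early, over 60% late), the transition state is central; the per cent of the stretch says where it lies on the way, which is another measure.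

How do the bonds stand at that saddle point? At the transition state, N9-C5 is less advanced than C8-H8, and C8-H8 is further along than C8-C5 at the transition state. H8-N9 is further along than N9-C5 at the transition state, and H8-N9 is further along than C8-C5 at the transition state.

And what does the climb cost? The calculation comes out with a barrier of 90.7 kcal/mol in electronic energy above the complex of the two partners at ωB97M-V/def2-TZVP//B3LYP-D3(BJ)/def2-SVP in the gas phase. On the path itself you have a barrier of 88.6 kcal/mol in electronic energy above the complex of the two partners at B3LYP-D3(BJ)/def2-SVP in the gas phase. The blind forecast of 85.0 kcal/mol for the barrier in electronic energy above the complex of the two partners at B3LYP-D3(BJ)/def2-SVP in the gas phase was 3.6 kcal/mol too low.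

Do the bonds change together or one after the other? The blind forecast that C8-H8 would change before H8-N9 along the path does not hold: along the path C8-H8 and H8-N9 change together. Along the path N9-C5 lags behind C8-H8, and along the path N9-C5 lags behind H8-N9. C8-H8 reaches half of its change at 30% of the stretch of the path in which the bonds change, and H8-N9 reaches half of its change at 33% of that stretch. C8-C5 reaches half of its change at 43% of that stretch, and N9-C5 reaches half of its change at 59% of that stretch. As for the shape of the path, the blind forecast that the path would run in one stage holds: along the path the bonds change in one stage.

Move on and look at C8-H8 and N9-C5: at 50% of the stretch of the path in which the bonds change the electronic energy at B3LYP-D3(BJ)/def2-SVP in the gas phase is 79.5 kcal/mol above the complex of the two partners, with C8-C5 at 2.08 Å (bond order 0.61), H8-N9 at 1.02 Å (0.85), C8-H8 at 2.09 Å (0.02), N9-C5 at 1.61 Å (0.69).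

At 50% of that stretch the path is not yet at its end: the energy there lies 72.4 kcal/mol above the minimum at the product end of the path. The step has a reaction energy in electronic energy between the minima at the two ends of the path at B3LYP-D3(BJ)/def2-SVP in the gas phase that comes to 7.1 kcal/mol.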